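Which groups sit on or next to the reacting atoms of `N#C[C@@H:3]1[C:1](=O)[CH:4]=[C:8]1C(=O)C(F)(F)F>>N#C/[CH:3]=[C:8](\C(=O)C(F)(F)F)[CH:4]=[C:1]=O`? C3 carries a cyano group and one hydrogen. C1 is a carbonyl carbon. C4 carries one hydrogen. C8 carries a trifluoroacetyl group, whose own carbonyl carbon is bonded directly to C8 and bears the trifluoromethyl group. As drawn, from left to right, this step is an electrocyclic ring opening of a cyclobutenone to a vinylketene.

How are these four carbons joined in the reactant? They make up a four-membered ring: C1 is bonded to C3, C3 to C8, C8 to C4, and C4 to C1. The ring holds one carbon-carbon double bond, C4-C8, and the ketone carbonyl at C1. C3 is the one saturated ring carbon and the molecule's one stereocentre. The cyano group and the trifluoroacetyl group stand on neighbouring ring carbons, and C1 lies between C3 and C4.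

Which bonds change between these atoms? C1-C3 breaks, and it is the one bond that does; with it the ring opens. No new bond forms between atoms that were apart. The other three changes lie along bonds already drawn: C1-C4 rises to a double bond, C8-C3 rises to a double bond, and C4-C8 drops to a single bond.

What is new in the product, `N#C/[CH:3]=[C:8](/[CH:4]=[C:1]=O)C(=O)C(F)(F)F`? It is an open chain with no ring among these carbons. C1 now bears two double bonds, one to C4 and one to its oxygen, and is the ketene carbon. C3 now bears its hydrogen, the cyano group and a double bond to C8, and it is a stereocentre no longer. Across that new double bond the cyano group is drawn cis to the trifluoroacetyl group.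

Both barriers are electronic energies in the gas phase, counted from the reactant at its lowest located minimum, on geometries from B3LYP-D3(BJ)/def2-SVP. -0.7 kcal/mol: by so much this step's barrier moves from B3LYP-D3(BJ)/def2-SVP, 18.9 kcal/mol, to B3LYP-D3(BJ)/def2-TZVP, 18.2 kcal/mol. Its class, 578 steps computed alike, has a median of -1.3 kcal/mol for that change, with eight of ten from -2.1 kcal/mol to -0.7 kcal/mol: this step lies at the upper edge of that span. A next step of this class computed alike: its barrier at B3LYP-D3(BJ)/def2-SVP plus the class's median, give or take 0.8 kcal/mol, is what to expect at B3LYP-D3(BJ)/def2-TZVP: it held in eight of ten or more of these steps. This step's own sum, 17.6 kcal/mol, misses its barrier at B3LYP-D3(BJ)/def2-TZVP by 0.6 kcal/mol: within the allowance.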